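Notes to self on a fork at a terminal alkyne. Start with the drawn partners. In `CC(C)(CC#N)[C:3]#[CH:6]` the triple bond runs between C3 and C6. C6 is the terminal carbon and carries one hydrogen. C3 sits next to a quaternary carbon that bears two methyl groups and a methylene arm ending in the cyano group. The other partner, `C[S:5][OH:4]`, has a methyl group on S5, oxygen O4 on that sulfur, and H4 on the oxygen.

Two alkyne carbons, one sulfur, one acidic-looking hydrogen on oxygen: S5 can go to either carbon, and H4 then goes to the other one. That is the whole fork. Each path forms two bonds and breaks one, all in the same step as drawn.

The sulfur at less substituted carbon path is `CC(C)(CC#N)[C:3]#[CH:6].C[S:5][OH:4]>>CC(C)(CC#N)/[CH:3]=[CH:6]/[S@@:5](C)=[O:4]`. It forms C6-S5 and C3-H4 and breaks O4-H4. The drawn product, `C[S@@](=O)/C=C/C(C)(C)CC#N`, has sulfur on the terminal carbon, and each alkene carbon ends up with one hydrogen.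

The sulfur at more substituted carbon path is `CC(C)(CC#N)[C:3]#[CH:6].C[S:5][OH:4]>>CC(C)(CC#N)[C:3](=[CH2:6])[S@:5](C)=[O:4]`. It forms C3-S5 and C6-H4 and breaks O4-H4. Its drawn product, `C=C([S@](C)=O)C(C)(C)CC#N`, has sulfur and the quaternary carbon on one alkene carbon, and the other alkene carbon is a methylene end with two hydrogens.

On both sides the oxygen stays on sulfur, with O4-S5 going from single to double, and C3-C6 is drawn triple on the left and double on the right. The two paths use the same atoms and differ in which carbon gets which partner.

Bookkeeping before going on: by bond order is meant the Wiberg bond order in the IAO basis, at B3LYP-D3(BJ)/def2-SVP.

What is open? How far have the new carbon-sulfur and carbon-hydrogen bonds come at each transition state? Where does the departing O4-H4 stand against the carbon-hydrogen bond that takes up H4? How high is each barrier, and which path does the calculation favour? And what, if anything, tells the two transition states apart?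

Take the sulfur at less substituted carbon path. Here sulfur is bonding to the terminal carbon, and H4 is moving to the carbon beside the quaternary centre. C6-S5 stands at 48% of its change in bond order at the transition state of the sulfur at less substituted carbon path, and C3-H4 stands at 35% of its change in bond order. Now the hydrogen on this path, seen from both of its partners: at the transition state of the sulfur at less substituted carbon path, O4-H4 and C3-H4 are about equally far along.

Now the sulfur at more substituted carbon path, with the partners swapped. Sulfur is bonding to the carbon that carries the quaternary group, and H4 is moving to the terminal carbon. C3-S5 stands at 45% of its change in bond order at the transition state of the sulfur at more substituted carbon path, and C6-H4 stands at 38% of its change in bond order. For the hydrogen here, at the transition state of the sulfur at more substituted carbon path, O4-H4 and C6-H4 are about equally far along.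

Energies next, with the convention pinned down once: what follows is electronic energy at ωB97M-V/def2-TZVP on geometries from B3LYP-D3(BJ)/def2-SVP in the gas phase, with each barrier counted from the separated molecules, wherever nothing else is named.

How high is each barrier? From the sulfur at more substituted carbon path to the sulfur at less substituted carbon path the barrier in electronic energy above the separated molecules at ωB97M-V/def2-TZVP//B3LYP-D3(BJ)/def2-SVP in the gas phase goes up by 1.3 kcal/mol, from 13.0 kcal/mol to 14.3 kcal/mol. In the calculation, the sulfur at more substituted carbon path is favoured over the sulfur at less substituted carbon path, of the paths computed.

What sets the two transition states apart? Progress of the bonds is the obvious place to look, and the computed answer is this: the two paths are about the same in the mean share of their change in bond order that the three forming and breaking bonds have made, the share of its change in bond order that O4-H4 has made and the synchronicity, all at the transition state.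

The two alkenes drawn above are the next thing to set side by side. The reaction energy in electronic energy between the separate, relaxed molecules of the two sides at ωB97M-V/def2-TZVP//B3LYP-D3(BJ)/def2-SVP in the gas phase on the sulfur at more substituted carbon path, -28.2 kcal/mol, is higher than that on the sulfur at less substituted carbon path, -31.6 kcal/mol.

One final look at the two barriers, from the geometry calculation: the barrier in electronic energy above the separated molecules at B3LYP-D3(BJ)/def2-SVP in the gas phase on the sulfur at more substituted carbon path, 6.5 kcal/mol, is lower than that on the sulfur at less substituted carbon path, 8.6 kcal/mol.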